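A: What exactly is "the barrier" of this step, when I keep meeting several numbers for it?

B: In `C/[N+:3]([O-:7])=[CH:5]/c1ccc(Cl)cc1.FC(F)(F)C[C:4]#[CH:9]>>C[N:3]1[O:7][C:4](CC(F)(F)F)=[CH:9][C@H:5]1c1ccc(Cl)cc1` two bonds have to be made, C5-C9 and O7-C4. C5 is the carbon double-bonded to N3, and it carries the ring with the chlorine. O7 is the negatively charged oxygen on the positively charged N3, which also bears a methyl group. C9 is the end carbon of the triple bond, and C4 is its inner carbon, which carries the trifluoroethyl group. C5-N3 drops to a single bond, and C9-C4, drawn triple on the left, is drawn double on the right.

The step drawn here, read from left to right, is a 1,3-dipolar cycloaddition of a nitrone to an alkyne.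

The ring of the product holds five atoms: N3, O7, C4, C9 and C5. This step has one saddle point, and its height is what you are asking about. How high does it stand? From where is that height counted? And how far does the number move when the method changes on the same geometries?

Before any number, the convention: energies are given in electronic energy at ωB97M-V/def2-TZVP//B3LYP-D3(BJ)/def2-SVP in the gas phase and a barrier is counted from the separated molecules, unless something else is named. The calculation gives the step a barrier of 13.5 kcal/mol above the separated molecules, in electronic energy at ωB97M-V/def2-TZVP//B3LYP-D3(BJ)/def2-SVP in the gas phase.

Now change the starting point. The two partners meet in a complex, and that complex is the minimum at the reactant end of the path. The same saddle point carries a barrier of 20.4 kcal/mol above the complex of the two partners, in electronic energy at ωB97M-V/def2-TZVP//B3LYP-D3(BJ)/def2-SVP in the gas phase. Both numbers describe one saddle point.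

How far apart do the two zeros lie on the method that made the geometries? Counted from the complex of the two partners the barrier in electronic energy at B3LYP-D3(BJ)/def2-SVP in the gas phase is 9.2 kcal/mol higher than counted from the separated molecules. Keep basis-set superposition in mind: with a double-zeta basis, partners that sit close use each other's basis functions, so the complex and the saddle point both come out a few kcal/mol too low relative to the separated molecules.

Next, hold the geometries fixed and change the method alone. On the geometries optimised at B3LYP-D3(BJ)/def2-SVP, the saddle point's and those of the minima on both sides, the barrier in electronic energy above the separated molecules in the gas phase comes to 9.7 kcal/mol at B3LYP-D3(BJ)/def2-SVP, 11.1 kcal/mol at M06-2X/6-31G(d), 12.5 kcal/mol at PBE0-D3(BJ)/def2-TZVP, 11.7 kcal/mol at ωB97X-D/def2-SVP and 13.5 kcal/mol at ωB97M-V/def2-TZVP.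

Each method can also be set against the one that made the geometries. In electronic energy in the gas phase, the change from B3LYP-D3(BJ)/def2-SVP to M06-2X/6-31G(d)//B3LYP-D3(BJ)/def2-SVP raises the barrier, counted from the separated molecules, by 1.4 kcal/mol. Likewise, in electronic energy in the gas phase, the change from B3LYP-D3(BJ)/def2-SVP to ωB97X-D/def2-SVP//B3LYP-D3(BJ)/def2-SVP raises the barrier, counted from the separated molecules, by 2.0 kcal/mol. And in electronic energy in the gas phase, the change from B3LYP-D3(BJ)/def2-SVP to PBE0-D3(BJ)/def2-TZVP//B3LYP-D3(BJ)/def2-SVP raises the barrier, counted from the separated molecules, by 2.8 kcal/mol.

That leaves the question of where the step leads. The path ends in the product, with its ring of five atoms closed. The step has a reaction energy that comes to -41.2 kcal/mol between the minima at the two ends of the path, in electronic energy at ωB97M-V/def2-TZVP//B3LYP-D3(BJ)/def2-SVP in the gas phase. The same path has a reaction energy that comes to -35.8 kcal/mol between the minima at the two ends of the path, in electronic energy at B3LYP-D3(BJ)/def2-SVP in the gas phase.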